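Study note to self, on this step: `C[c:4]1[n:1][n:11][cH:2][n:6][n:8]1.CC[C:7]#[C:5]C(=O)OC>>CC[C:7]1=[C:5](C(=O)OC)[C@@:4]2(C)[N:1]=[N:11][C@@H:2]1[N:6]=[N:8]2`.

The forecaster's first thought on seeing the structures was that the six-membered ring would act as the diene and the carbon-carbon triple bond as the dienophile. The step drawn here, read from left to right, is a Diels-Alder reaction of an azine with an alkyne. For my own bookkeeping, partner A is `C[c:4]1[n:1][n:11][cH:2][n:6][n:8]1`, which bears N1, C2, C4, N6, N8 and N11, and partner B is `CC[C:7]#[C:5]C(=O)OC`, which bears C5 and C7.

Reading the drawing: the ring of partner A has six atoms. C4 carries the methyl group and C2 carries a hydrogen, and N1, N11, N6 and N8 fill the other ring positions. On partner B the triple bond runs between C5, which carries the ester group, and C7, which carries the ethyl group. Two bonds form, C4-C5 and C2-C7. In the drawn product C5-C7 is a double bond, and N1-N11 and N8-N6 are double bonds too.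

Now the reasoning that went ahead of any numbers. The forecaster judged the ring an electron-poor diene that would react through its empty orbital with the occupied orbital of the alkyne. It reasoned that a good partner for such a ring would be electron-rich. The forecaster argued that the ester group would pull electron density out of the triple bond, which would make partner B a reluctant one. The forecaster thought that the ethyl group would donate only weakly and that the methyl group would add little activation. The forecaster expected the barrier to pay for a poor electronic match and for the bending of the linear alkyne.

The two new bonds were expected to differ. The forecaster mistakenly reasoned that C7, remote from the ester, would carry the larger occupied-orbital coefficient and would be the more nucleophilic end of the alkyne, when in fact the ester makes C7 the electrophilic end. It expected C2-C7 to be the shorter contact, with C2 bearing only a hydrogen. The forecaster expected C4-C5 to be the longer contact because it would join the methyl-bearing ring carbon to the ester-bearing alkyne carbon. The forecaster pictured the forming bonds fairly far along, with the ring still largely intact and the alkyne partly bent. It concluded that the transition state would be central.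

Energies come next, and I want the convention written down once: unless something else is named, barriers are counted from the complex of the two partners and given in electronic energy, in the gas phase, at ωB97M-V/def2-TZVP//B3LYP-D3(BJ)/def2-SVP. The climb in the calculation comes out as a barrier of 25.3 kcal/mol in electronic energy above the complex of the two partners at ωB97M-V/def2-TZVP//B3LYP-D3(BJ)/def2-SVP in the gas phase. The blind forecast of 27.0 kcal/mol for the barrier in electronic energy above the complex of the two partners at ωB97M-V/def2-TZVP//B3LYP-D3(BJ)/def2-SVP in the gas phase lies 1.7 kcal/mol over the calculated value and counts as a hit. Over the whole step the calculation has a -33.1 kcal/mol reaction energy in electronic energy between the minima at the two ends of the path at ωB97M-V/def2-TZVP//B3LYP-D3(BJ)/def2-SVP in the gas phase.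

What kind of path is this? Along the path the bonds change in one stage. The transition state carries a single imaginary frequency of 410i cm-1. Of the stretching of the two forming bonds in the imaginary mode, C4-C5 makes up 41%; of the stretching of the two forming bonds in the imaginary mode, C2-C7 makes up 59%.

Now the geometry of the saddle point, one contact at a time. The optimised structure has C4-C5 at 2.25 Å at the transition state. On that contact, the forecast of 2.35 Å for C4-C5 is 0.10 Å longer than the calculated value and counts as a hit. The second new bond stands with C2-C7 at 2.14 Å. The forecast of 2.15 Å for C2-C7 is 0.01 Å longer than the calculated value and counts as a hit. Side by side, C2-C7 at the transition state, 2.14 Å, is shorter than C4-C5, 2.25 Å. For scale, the product holds C4-C5 at 1.51 Å at the product end of the path and C2-C7 at 1.49 Å.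

How far have the bonds come? That needs a measure besides distance, and here bond orders are Wiberg bond orders in the IAO basis and charges are IAO charges, at B3LYP-D3(BJ)/def2-SVP. The two new bonds stand at C4-C5 with a bond order of 0.28 at the transition state and C2-C7 with a bond order of 0.33. The ring comes next, where the nitrogen-nitrogen bonds show N8-N6 with a bond order of 1.59 and N1-N11 with a bond order of 1.59. Around C4 I note C4-N8 with a bond order of 1.24 and C4-N1 with a bond order of 1.24. Around C2 I note N6-C2 with a bond order of 1.25 and N11-C2 with a bond order of 1.25. On partner B the saddle point shows C5-C7 with a bond order of 2.38. The forming pair comes with a synchronicity of 0.94 at the transition state. C4-C5 has made 28% of its change in bond order at the transition state, and C2-C7 has made 32% of its change in bond order. On average the two forming bonds stand at 30% of their change in bond order. As for the look of the transition state, the blind forecast that the transition state would be central does not hold: the transition state is early.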